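`CSc1ccc([N:3]=[N+:9]=[N-:7])cc1.O=[N+]([O-])[CH:6]=[CH2:4]`

Two bonds have to be made in this step, N3-C4 and N7-C6, and none is drawn as breaking: `CSc1ccc([N:3]=[N+:9]=[N-:7])cc1.O=[N+]([O-])[CH:6]=[CH2:4]>>CSc1ccc([N:3]2[N:9]=[N:7][C@H:6]([N+](=O)[O-])[CH2:4]2)cc1`. As drawn, from left to right, this step is a 1,3-dipolar cycloaddition of an azide to an alkene. In `CSc1ccc([N:3]=[N+:9]=[N-:7])cc1` the three nitrogen atoms N3, N9 and N7 stand in a chain, with N3 attached to a benzene ring that carries a methylthio group in the para position. The chain is drawn with formal charges, positive on N9 and negative on N7. In `[CH2:4]=[CH:6][N+](=O)[O-]` the nitro group stands on C6, and C4 is the methylene end of the carbon-carbon double bond. N3, the atom that bears the benzene ring, is joined to the methylene end C4, and the terminal N7 is joined to C6, the carbon with the nitro group. C4-C6 and N3-N9 each drop to a single bond in the same step. The drawn product `CSc1ccc([N:3]2[CH2:4][C@@H:6]([N+](=O)[O-])[N:7]=[N:9]2)cc1` holds a five-membered ring, with the benzene ring on one nitrogen and the nitro group on a carbon. In that ring C6 has four different neighbours: a hydrogen, the nitro group, C4 and N7.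

What the structures leave open lies on the path between these two ends: the height of the climb and the place of the transition state on it. Two conventions apply from here on. Throughout, barriers are counted from the complex of the two partners; unless something else is named they are given in electronic energy, in the gas phase, at B3LYP-D3(BJ)/def2-SVP. Likewise, by bond order is meant the Wiberg bond order in the IAO basis, by charge the IAO charge.

The atoms to watch along the path are the pairs N3 with C4 and N7 with C6. 4% into the stretch of the path in which the bonds change, the electronic energy at B3LYP-D3(BJ)/def2-SVP in the gas phase stands at 6.7 kcal/mol above the complex of the two partners; N3-C4 is 2.45 Å long (bond order 0.08), N7-C6 is 2.64 Å long (0.05).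

Where does the transition state lie? The transition state comes at 46% of the stretch of the path in which the bonds change. How high is that point? The calculation gives a 16.5 kcal/mol barrier in electronic energy above the complex of the two partners at B3LYP-D3(BJ)/def2-SVP in the gas phase. Beside it stands a 19.4 kcal/mol barrier in electronic energy above the complex of the two partners at ωB97M-V/def2-TZVP//B3LYP-D3(BJ)/def2-SVP in the gas phase. How far have the two forming bonds come at the transition state? The two forming bonds have made 37% of their change in bond order at the transition state, on average: by that measure (under 40% early, over 60% late) it is early; where it lies on the way, in per cent of the stretch, is another measure. The path runs in one stage.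

The same two pairs, N3 with C4 and N7 with C6, are the ones to read once more. 96% into the stretch of the path in which the bonds change, the electronic energy at B3LYP-D3(BJ)/def2-SVP in the gas phase stands at 11.0 kcal/mol below the complex of the two partners; N3-C4 is 1.52 Å long (bond order 0.92), N7-C6 is 1.62 Å long (0.90). The point at 96% of that stretch is not the path's end: its energy stands 8.9 kcal/mol above the minimum at the product end of the path. The step has a reaction energy of -19.9 kcal/mol in electronic energy between the minima at the two ends of the path at B3LYP-D3(BJ)/def2-SVP in the gas phase.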